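In `Clc1ccc(S[C:3]([O:9][CH2:4][CH:7]=[CH2:1])=[S:2])cc1` the carbon C3 carries three groups: a doubly bonded sulfur S2, an oxygen O9, and a second sulfur bonded to a benzene ring that bears chlorine opposite that sulfur. O9 carries an allyl group: C4 is the methylene carbon on oxygen, C7 bears one hydrogen, and C1 is the terminal methylene end of the C7-C1 double bond. The six atoms S2, C3, O9, C4, C7 and C1 stand in an open chain, with S2 at one end and C1 at the other. The product is `Clc1ccc(S[C:3](=[O:9])[S:2][CH2:1][CH:7]=[CH2:4])cc1`. The step drawn here, read from left to right, is a concerted [3,3] rearrangement of an O-allylic thiono compound to the S-allylic thiolo compound. The S2-C1 bond forms, and the allyl group now sits on S2 through C1. The O9-C4 bond breaks. C3-O9 rises to a double bond, and S2-C3 drops to a single bond. C3 now bears a carbonyl oxygen and two sulfurs. C4-C7 rises to a double bond, and C7-C1 drops to a single bond. C4 is now the terminal methylene end. Both barriers are electronic energies in the gas phase, counted from the reactant at its lowest located minimum, on geometries from B3LYP-D3(BJ)/def2-SVP. At M06-2X/def2-TZVP this step's barrier is 31.7 kcal/mol, at ωB97M-V/def2-TZVP 30.9 kcal/mol: a move by -0.8 kcal/mol. The 201 steps of its class computed alike show -1.1 kcal/mol in the median for that change, eight of ten between -1.5 kcal/mol and -0.6 kcal/mol: this step lies inside that span. In eight of ten or more of these steps the class's median, added to the barrier at M06-2X/def2-TZVP, gave the barrier at ωB97M-V/def2-TZVP to within 0.5 kcal/mol: on a next step of the class computed alike allow for that much. If nothing is added, this step's barrier at M06-2X/def2-TZVP is 0.8 kcal/mol off the one at ωB97M-V/def2-TZVP; the sum with the median, 30.6 kcal/mol, is 0.3 kcal/mol off, within the allowance. This step does not belong to the 201 steps counted.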